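`COC(=O)[c:3]1nc[cH:4][n:8][n:7]1.c1cncc([C:1]#[CH:2])c1`

Four bonds are on the ledger: C3-C1 and C4-C2 form, C3-N7 and N8-C4 break. Here is the drawing, with labels on the reacting atoms: `COC(=O)[c:3]1nc[cH:4][n:8][n:7]1.c1cncc([C:1]#[CH:2])c1>>COC(=O)[c:3]1nc[cH:4][cH:2][c:1]1-c1cccnc1.[N:8]#[N:7]` The ring of the ester partner, `COC(=O)[c:3]1nc[cH:4][n:8][n:7]1`, has six atoms, three of them nitrogen. C3 carries the ester group and is bonded to N7; C4 carries a hydrogen and is bonded to N8; N7 and N8 are bonded to each other. The other partner, `[CH:2]#[C:1]c1cccnc1`, is a terminal alkyne: C1 carries the pyridine ring and C2 carries a hydrogen. On the product side, `COC(=O)[c:3]1nc[cH:4][cH:2][c:1]1-c1cccnc1` has a new six-membered ring with one nitrogen, C1 and C2 standing where N7 and N8 stood, and the pyridine ring on C1 is now the neighbour of the ester group on C3. N7 and N8 leave as `N#N`.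

As drawn, from left to right, this step is a Diels-Alder reaction of a triazine or pyridazine with an alkyne in which dinitrogen leaves in the same kinetic step. From the saddle point the path followed at this level leads down to the aromatic ring and N2 and passes the bicyclic adduct's geometry without stopping at a minimum.

Two conventions come next. Energies are given in electronic energy at B3LYP-D3(BJ)/def2-SVP in the gas phase, unless something else is named, and a barrier is counted from the complex of the two partners. Bond orders are Wiberg bond orders in the IAO basis and charges are IAO charges.

Where on the path does the transition state lie? The transition state comes at 16% of the stretch of the path in which the bonds change. The atoms to look at there are C4 and C2, then C3 and C1, and the bonds from C3 to N7 and from C4 to N8. At 16% of the stretch of the path in which the bonds change the electronic energy at B3LYP-D3(BJ)/def2-SVP in the gas phase is 24.3 kcal/mol above the complex of the two partners, with C3-C1 at 2.54 Å (bond order 0.19), C4-C2 at 1.95 Å (0.47), C3-N7 at 1.37 Å (1.26), N8-C4 at 1.40 Å (1.20).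

How high is the climb? The calculation finds a barrier in electronic energy above the complex of the two partners at B3LYP-D3(BJ)/def2-SVP in the gas phase that comes to 24.3 kcal/mol. Right beside it stands a barrier in electronic energy above the complex of the two partners at ωB97M-V/def2-TZVP//B3LYP-D3(BJ)/def2-SVP in the gas phase that comes to 28.5 kcal/mol.

Which of the two new carbon-carbon bonds has come further at the transition state? At the transition state, C3-C1 is less advanced than C4-C2. And how much of the bond work is done there? The four forming and breaking bonds have made 19% of their change in bond order at the transition state, on average: by that measure (under 40% early, over 60% late) it is early; where it lies on the way, in per cent of the stretch, is another measure.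

Do the bonds change together or one after the other? Along the path C4-C2 changes before C3-C1, and along the path C3-C1 changes before C3-N7. For the two bonds that break, along the path N8-C4 and C3-N7 change together. Where on the stretch does each new bond reach the middle of its change? C4-C2 reaches half of its change at 24% of the stretch of the path in which the bonds change, and C3-C1 reaches half of its change at 42% of that stretch. And the two bonds that break? C3-N7 reaches half of its change at 67% of that stretch, and N8-C4 reaches half of its change at 66% of that stretch. The path runs in two stages through a single transition state, with no minimum between them.

The bonds to watch next are C3-N7 and N8-C4. At 99% of the stretch of the path in which the bonds change the electronic energy at B3LYP-D3(BJ)/def2-SVP in the gas phase is 56.5 kcal/mol below the complex of the two partners, with C3-C1 at 1.42 Å (bond order 1.27), C4-C2 at 1.41 Å (1.38), C3-N7 at 2.26 Å (0.10), N8-C4 at 2.34 Å (0.08). The point at 99% of that stretch is not the path's end: its energy stands 35.6 kcal/mol above the minimum at the product end of the path. The path has a -92.1 kcal/mol reaction energy in electronic energy between the minima at the two ends of the path at B3LYP-D3(BJ)/def2-SVP in the gas phase.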